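`C[CH:6]1[C:2](=O)[O:1][CH2:3]1`

Both members are four-membered rings built from O1, C2, C3 and C6, with a carbonyl oxygen on C2. The methyl member is `C[CH:6]1[C:2](=O)[O:1][CH2:3]1`; the hydrogen member is `O=[C:2]1[O:1][CH2:3][CH2:6]1`. The one change sits on C6, a ring atom bonded to C2 and to C3. In the methyl member C6 carries a methyl group where the hydrogen member has a hydrogen.

What must happen can be read off the drawn reaction `C[CH:6]1[C:2](=O)[O:1][CH2:3]1>>C[CH:6]=[CH2:3].O=[C:2]=[O:1]`. C6-C2 breaks and C3-O1 breaks. The ring falls into an alkene and carbon dioxide. The varied group therefore stands directly on an atom that gives up a bond.

What would this change do to the climb? The forecaster reasoned that positive or radical-like character would build on C6 as the ring opens. It reasoned that a methyl group there should stabilise such character by donation. The forecaster thought the alkene with the extra substituent would be the steadier product, and it expected a share of that advantage to be felt at the transition state. The forecaster concluded that the methyl member should open over the lower barrier.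

For the energies, barriers are counted from the minimum at the reactant end of the path; unless something else is named they are given in electronic energy, in the gas phase, at ωB97M-V/def2-TZVP//B3LYP-D3(BJ)/def2-SVP. On the two climbs, the barrier in electronic energy above the minimum at the reactant end of the path at ωB97M-V/def2-TZVP//B3LYP-D3(BJ)/def2-SVP in the gas phase of the methyl member and that of the hydrogen member lie 0.0 kcal/mol apart, which counts as about the same. On the ranking of the barriers: the blind forecast that the methyl member would have the lower barrier does not hold: the barrier in electronic energy above the minimum at the reactant end of the path at ωB97M-V/def2-TZVP//B3LYP-D3(BJ)/def2-SVP in the gas phase for the hydrogen member, 44.6 kcal/mol, and that for the methyl member, 44.6 kcal/mol, are about the same.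

Which of the two breaking bonds has come further at each saddle point? For what comes next, bond orders are Wiberg bond orders in the IAO basis and charges are IAO charges, at B3LYP-D3(BJ)/def2-SVP. The calculation finds that C3-O1 is further along than C6-C2 at the transition state of the methyl member. Likewise, at the transition state of the hydrogen member, C3-O1 is further along than C6-C2.

Where along the path do the saddle points lie? According to the calculation, the transition state is central in both members.

What charge sits on the substituted carbon? The calculation gives a difference there: the charge on C6 at the transition state of the methyl member, -0.22 e, is more positive than that at the transition state of the hydrogen member, -0.39 e. For the remaining ring atoms and the pace of the bonds, the two members are about the same in the mean share of their change in bond order that the two breaking bonds have made, the charge on C3, the charge on O1, the charge on C2 and the synchronicity, all at the transition state.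

Where does each step end? By the calculation, the reaction energy in electronic energy between the minima at the two ends of the path at ωB97M-V/def2-TZVP//B3LYP-D3(BJ)/def2-SVP in the gas phase for the methyl member, -12.5 kcal/mol, is lower than that for the hydrogen member, -11.0 kcal/mol.

How do the climbs look at the level of the geometries themselves? The calculation gives a barrier of 40.7 kcal/mol in electronic energy above the minimum at the reactant end of the path at B3LYP-D3(BJ)/def2-SVP in the gas phase for the methyl member. It gives a barrier of 41.0 kcal/mol in electronic energy above the minimum at the reactant end of the path at B3LYP-D3(BJ)/def2-SVP in the gas phase for the hydrogen member.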